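Let us start with what stands on the board. The reactant is `Fc1ccc([C@H:1]2[CH:4]=[CH:2][CH:6]=[CH:3]2)cc1`: a five-membered carbon ring with a para-fluorophenyl group on C1. C1 is the one saturated carbon of that ring, and it also carries H1. Its two neighbours in the ring are C4 and C3, each drawn with a double bond, C4 to C2 and C3 to C6, and C2 and C6 are joined by a single bond. The fluorine sits at the other end of the arene, opposite the ring junction.

The product is `Fc1ccc([C:1]2=[CH:4][CH:2]=[CH:6][CH2:3]2)cc1`. Here the former H1 stands on C3. So H1-C1 breaks and H1-C3 forms. Around the ring the drawn bonds shift as well: C1-C4 rises to a double bond, C4-C2 drops to a single bond, C2-C6 rises to a double bond, C6-C3 drops to a single bond. The aryl group now hangs on a double-bond carbon.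

What would one expect from these drawings alone? The forecaster reasoned that this is a hydrogen shift across the diene in which the double bonds would reorganise in the same motion. It reasoned that a single transition state should carry the whole change, so the path was expected to run smoothly without a pause. The forecaster pictured the hydrogen bridging the two carbons midway between origin and destination, and it reasoned that the transition state would therefore be central. The forecaster argued that a bridging hydrogen should give up its old bond and take up its new one in step, with neither expected to lead. The forecaster thought that the ring keeps the two carbons one bond apart, so the hydrogen would have a short way to go. It also thought that the aryl group could help the barrier down somewhat.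

Now we walk the path. Two conventions before we do: energies are given in electronic energy at B3LYP-D3(BJ)/def2-SVP in the gas phase, unless something else is named, and a barrier is counted from the minimum at the reactant end of the path; and bond orders are Wiberg bond orders in the IAO basis.

We look at H1 and its two carbon partners near the reactant end: at 6% of the stretch of the path in which the bonds change the electronic energy at B3LYP-D3(BJ)/def2-SVP in the gas phase is 9.3 kcal/mol above the minimum at the reactant end of the path, with H1-C3 at 1.89 Å (bond order 0.04), H1-C1 at 1.13 Å (0.82).

Where is the top? The transition state lies at 51% of the stretch of the path in which the bonds change. For the height of that top the calculation gives a barrier of 23.3 kcal/mol in electronic energy above the minimum at the reactant end of the path at B3LYP-D3(BJ)/def2-SVP in the gas phase. Beside it, on the same geometry, we write a barrier of 24.3 kcal/mol in electronic energy above the minimum at the reactant end of the path at ωB97M-V/def2-TZVP//B3LYP-D3(BJ)/def2-SVP in the gas phase. On the height, then, the blind forecast of 25.0 kcal/mol for the barrier in electronic energy above the minimum at the reactant end of the path at B3LYP-D3(BJ)/def2-SVP in the gas phase was 1.7 kcal/mol too high, which counts as a hit. As for where the saddle point sits, the blind forecast that the transition state would be central holds: judged by how far the bond changes have come, the transition state is central.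

Next we ask where each of the two bonds to H1 passes its own midpoint. H1-C1 reaches half of its change at 51% of the stretch of the path in which the bonds change. H1-C3 reaches half of its change at 54% of that stretch. The sequence: the blind forecast that the two bonds would change together along the path is left without a verdict here.

Let us go on to the product end and look at the same three atoms once again: at 97% of the stretch of the path in which the bonds change the electronic energy at B3LYP-D3(BJ)/def2-SVP in the gas phase is 2.3 kcal/mol above the minimum at the reactant end of the path, with H1-C3 at 1.13 Å (bond order 0.85), H1-C1 at 1.85 Å (0.04).

That leaves the shape of the whole walk. The blind forecast that the path would run in one stage holds: along the path the bonds change in one stage.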